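`[CH2:6]=[N+:1]=[N-:2].CC(C)[C:7]#[CH:9]>>CC(C)[C:7]1=[CH:9][N:2]=[N:1][CH2:6]1`

`C[CH:6]=[N+:1]=[N-:2].CC(C)[C:7]#[CH:9]>>CC(C)[C:7]1=[CH:9][N:2]=[N:1][C@H:6]1C`

Each of the two reactions drawn here, read from left to right, is a 1,3-dipolar cycloaddition of a diazo compound to an alkyne.

The single change between the two structures stands on C6, the carbon atom of the diazo group: the hydrogen member carries a hydrogen atom there where the methyl member carries a methyl group. The diazo compound is diazomethane in the hydrogen member and diazoethane in the methyl member, with the chain C6, N1, N2. The partner in each reaction is the same terminal alkyne, with an isopropyl group on C7 and a hydrogen atom on C9. In each reaction two bonds form, C6-C7 and N2-C9, and no drawn bond breaks. C6-N1 drops to a single bond, and C7-C9, triple in the alkyne, is double in the product. The varied group sits directly on C6, an atom that gains a bond. Each product holds a five-membered ring of C6, N1, N2, C9 and C7, with a nitrogen-nitrogen double bond. In the product of the methyl member, C6 is a stereocentre, drawn with one configuration.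

The zero of both barriers is the separated molecules; the barriers are given in electronic energy, all of them at B3LYP-D3(BJ)/def2-SVP; each structure is the one optimised in the gas phase, with the solvent model added by a single-point calculation; gaps of 1.0 kcal/mol or less are left uncalled.

In the gas phase the barrier is 14.9 kcal/mol for the hydrogen member and 13.2 kcal/mol for the methyl member; the methyl member's is the lower by 1.7 kcal/mol.

In a conductor-like polarizable continuum model of acetonitrile one finds a barrier of 16.1 kcal/mol for the hydrogen member and of 14.3 kcal/mol for the methyl member: the methyl member has the lower barrier, by 1.8 kcal/mol.

The barriers move by +1.2 kcal/mol for the hydrogen member and by +1.1 kcal/mol for the methyl member between the gas phase and the conductor-like model of acetonitrile; the gap, the methyl member's barrier less the hydrogen member's, goes from -1.7 kcal/mol to -1.8 kcal/mol: a move of 0.1 kcal/mol.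

For the 406 pairs counted in this class, which 379 reactions make up, the same change of medium moves a barrier by 1.7 kcal/mol in the median and a pair's gap by 0.6 kcal/mol, sizes without sign; eight of ten gaps move by 1.3 kcal/mol or less; among the 281 pairs with a called gap in the gas phase the order is the same in the conductor-like model of acetonitrile for 251, the other way round for 2 and too close to call for 28; this pair is among those counted.

With a further pair of the class in view, the estimate of the gap in the conductor-like model of acetonitrile is the gap in the gas phase, to within 1.3 kcal/mol in eight cases of ten; a single barrier is another matter: its median move, 1.7 kcal/mol, is at least twice the gap's, 0.6 kcal/mol; none of these numbers says how accurate the continuum model is.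

This pair's own move of the gap, 0.1 kcal/mol, lies within the 1.3 kcal/mol that covers eight cases of ten; the order of the two holds, with the methyl member the lower in the gas phase as in the conductor-like model of acetonitrile.

How often such an estimate holds was counted on some computed cases of the class; for further cases it may hold less often.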